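Student: Which bonds change in this azide step, and what margin do I keep on its barrier for a further step of the same class?

Tutor: Start with the drawing and with what sits on the reacting atoms: `COC(=O)c1ccc(/[CH:9]=[CH:1]\[CH2:8][N:2]=[N+:6]=[N-:4])cc1>>COC(=O)c1ccc([C@H:9]([CH:1]=[CH2:8])[N:4]=[N+:6]=[N-:2])cc1`. The step drawn here, read from left to right, is a [3,3]-sigmatropic shift of an allylic azide (Winstein rearrangement).

In the reactant, C9 carries one hydrogen and a benzene ring, and that ring has a methyl ester group at the position para to C9. C9 is double-bonded to C1, which carries one hydrogen, and this double bond is drawn cis, with the ring and C8 on one side. C8 is a methylene carbon, and it holds the azide group through N2. The azide is a chain of three nitrogens: N2 on carbon, N6 in the middle with the formal positive charge, and N4 at the free end with the formal negative charge.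

Now take the product. The new bond N4-C9 forms at the carbon that bears the ring, and N2-C8 breaks at the methylene carbon. C1-C9 drops to a single bond and C8-C1 rises to a double bond. C1 and C8 are now a vinyl group on C9, with C8 as its terminal methylene. C9 carries four different groups: hydrogen, the ring, the vinyl group and the azide; it is a stereocentre, drawn with one configuration. In the product's azide chain the two ends have exchanged roles: N4 stands on carbon, and N2 is the free end with the formal negative charge.

Nothing was optimised in a solvent model: the gas-phase geometries are kept, and the energy in such a model is computed on them as they are; barriers are heights above the reactant at its lowest located minimum; barriers are told in electronic energy, at B3LYP-D3(BJ)/def2-SVP. For this step the calculation gives a barrier of 26.6 kcal/mol in the gas phase and of 25.3 kcal/mol in a conductor-like polarizable continuum model of acetonitrile, a shift of -1.3 kcal/mol with the change of medium. In the class as counted, 140 steps, the median of the shifts is -1.7 kcal/mol, and -2.6 kcal/mol to -0.7 kcal/mol is the span of eight in ten; this step belongs to those counted and lies within that span. For a further step that belongs to this class, the barrier in the gas phase less 1.7 kcal/mol serves as the estimate of the one in the conductor-like model of acetonitrile, in most cases within 1.0 kcal/mol (so far does the span reach from its median); such a margin leaves the continuum model's own error aside; at 1.0 kcal/mol the margin is over half of the median's 1.7 kcal/mol: the rule says which way the barrier shifts rather than how far. Worked through for this step, 26.6 kcal/mol less 1.7 kcal/mol equals 24.9 kcal/mol, while the conductor-like model of acetonitrile gives 25.3 kcal/mol; the two lie 0.4 kcal/mol apart, inside the margin; had nothing been taken off, 1.3 kcal/mol would lie between the two.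

How often such an estimate holds was counted on some computed cases of the class; for further cases it may hold less often.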